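Before any energy, what do the structures themselves show? The step as drawn is `COc1co[c:9]([N:1]=[N+:8]=[N-:6])[n:2]1>>COc1co[c:9]2[n:1][n:8][n:6][n:2]12`. The five-membered ring of the reactant holds one oxygen, one nitrogen and three carbons. C9 carries the azide chain through N1, and its ring neighbours are the ring oxygen and N2. N2 is the ring nitrogen; its other neighbour is the ring carbon that carries the methoxy group. The terminal atom of the chain is N6. In the product N6 is bonded to N2, and that is the one new bond as drawn. The drawn product has two fused five-membered rings. As drawn, from left to right, this step is an azide-tetrazole ring closure.

What has to be known before a height for this closure means anything? The level at which the structures were found. The saddle point and the minima on both sides were optimised at B3LYP-D3(BJ)/def2-SVP, and every other level here is a single point on those geometries. What, then, is open? What barrier does each level give, what reaction energy does each level give, and how large is each difference from the geometry's own level? What follows is electronic energy at B3LYP-D3(BJ)/def2-SVP in the gas phase wherever nothing else is named, with each barrier counted from the reactant at its lowest located minimum.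

How high is the saddle point at the level that located it? The calculation has a barrier in electronic energy above the reactant at its lowest located minimum at B3LYP-D3(BJ)/def2-SVP in the gas phase that comes to 31.2 kcal/mol. A careful reader asks next what one level alone can tell, and three further levels are at hand. The first of them returns a barrier in electronic energy above the reactant at its lowest located minimum at M06-2X/6-311+G(d,p)//B3LYP-D3(BJ)/def2-SVP in the gas phase that comes to 32.0 kcal/mol. The second brings a barrier in electronic energy above the reactant at its lowest located minimum at ωB97M-V/def2-TZVP//B3LYP-D3(BJ)/def2-SVP in the gas phase that comes to 28.7 kcal/mol. The third yields a barrier in electronic energy above the reactant at its lowest located minimum at ωB97X-D/def2-TZVP//B3LYP-D3(BJ)/def2-SVP in the gas phase that comes to 31.1 kcal/mol.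

A barrier leaves the other end of the step untouched: where does the product stand against the reactant? The computed answer begins with a reaction energy in electronic energy between the separate, relaxed molecules of the two sides at B3LYP-D3(BJ)/def2-SVP in the gas phase that comes to 18.9 kcal/mol. Then comes a reaction energy in electronic energy between the separate, relaxed molecules of the two sides at M06-2X/6-311+G(d,p)//B3LYP-D3(BJ)/def2-SVP in the gas phase that comes to 15.1 kcal/mol. Next stands a reaction energy in electronic energy between the separate, relaxed molecules of the two sides at ωB97M-V/def2-TZVP//B3LYP-D3(BJ)/def2-SVP in the gas phase that comes to 12.6 kcal/mol. The remaining level gives a reaction energy in electronic energy between the separate, relaxed molecules of the two sides at ωB97X-D/def2-TZVP//B3LYP-D3(BJ)/def2-SVP in the gas phase that comes to 14.3 kcal/mol.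

One question is still open. How large is each difference in the barrier, taken against the level of the geometry, and in which direction does it run? In electronic energy in the gas phase, the change from B3LYP-D3(BJ)/def2-SVP to M06-2X/6-311+G(d,p)//B3LYP-D3(BJ)/def2-SVP moves the barrier, counted from the reactant at its lowest located minimum, by 0.7 kcal/mol, which counts as about the same. For the second level, in electronic energy in the gas phase, the change from B3LYP-D3(BJ)/def2-SVP to ωB97M-V/def2-TZVP//B3LYP-D3(BJ)/def2-SVP lowers the barrier, counted from the reactant at its lowest located minimum, by 2.6 kcal/mol. And for the third, in electronic energy in the gas phase, the change from B3LYP-D3(BJ)/def2-SVP to ωB97X-D/def2-TZVP//B3LYP-D3(BJ)/def2-SVP moves the barrier, counted from the reactant at its lowest located minimum, by 0.1 kcal/mol, which counts as about the same.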